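What sits on the reacting atoms? The drawing says it: `Clc1ccccc1[C:8]#[N+:7][S-:4].FC(F)(F)[C:5]#[CH:6]>>FC(F)(F)[c:5]1[c:8](-c2ccccc2Cl)[n:7][s:4][cH:6]1`. On the left, C8 carries a phenyl ring with a chlorine on the ring carbon next to the point of attachment. C8 is triply bonded to N7, which has a formal positive charge and is bonded to S4, which has a formal negative charge. In the alkyne, C5 carries the trifluoromethyl group and C6 carries a hydrogen. Two new bonds form, C8-C5 and S4-C6, so a five-membered ring closes. The step drawn here, read from left to right, is a 1,3-dipolar cycloaddition of a nitrile sulfide to an alkyne.

What has to be known about any barrier for this step? Its level, for a start. The saddle point and the minima on both sides were optimised at B3LYP-D3(BJ)/def2-SVP, and every other level here is a single point on those geometries. How high is the barrier at the geometry's own level? What does each other level give for this one saddle point, and how far does each number stand from the reference?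

Barriers are counted from the separated molecules; unless something else is named they are given in electronic energy, in the gas phase, at B3LYP-D3(BJ)/def2-SVP. The reference is a barrier of 2.7 kcal/mol in electronic energy above the separated molecules at B3LYP-D3(BJ)/def2-SVP in the gas phase. Now keep the functional and change only the basis set: what comes out? On those geometries the calculation yields a barrier of 3.2 kcal/mol in electronic energy above the separated molecules at B3LYP-D3(BJ)/6-31G(d)//B3LYP-D3(BJ)/def2-SVP in the gas phase. And with a different functional and a different basis set? The next single point brings a barrier of 5.3 kcal/mol in electronic energy above the separated molecules at PBE0-D3(BJ)/def2-TZVP//B3LYP-D3(BJ)/def2-SVP in the gas phase. Another one delivers a barrier of 8.3 kcal/mol in electronic energy above the separated molecules at M06-2X/def2-TZVP//B3LYP-D3(BJ)/def2-SVP in the gas phase. Two single points remain, with one functional and two basis sets. One of them returns a barrier of 7.9 kcal/mol in electronic energy above the separated molecules at ωB97X-D/6-311+G(d,p)//B3LYP-D3(BJ)/def2-SVP in the gas phase. The other returns a barrier of 9.4 kcal/mol in electronic energy above the separated molecules at ωB97X-D/def2-TZVP//B3LYP-D3(BJ)/def2-SVP in the gas phase.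

Now the reaction energies, in the same order of levels. The reference here is a -83.3 kcal/mol reaction energy in electronic energy between the separate, relaxed molecules of the two sides at B3LYP-D3(BJ)/def2-SVP in the gas phase. Next comes a -83.9 kcal/mol reaction energy in electronic energy between the separate, relaxed molecules of the two sides at B3LYP-D3(BJ)/6-31G(d)//B3LYP-D3(BJ)/def2-SVP in the gas phase. The calculation continues with a -92.1 kcal/mol reaction energy in electronic energy between the separate, relaxed molecules of the two sides at PBE0-D3(BJ)/def2-TZVP//B3LYP-D3(BJ)/def2-SVP in the gas phase. Then stands a -83.9 kcal/mol reaction energy in electronic energy between the separate, relaxed molecules of the two sides at M06-2X/def2-TZVP//B3LYP-D3(BJ)/def2-SVP in the gas phase. The remaining two are a -87.1 kcal/mol reaction energy in electronic energy between the separate, relaxed molecules of the two sides at ωB97X-D/6-311+G(d,p)//B3LYP-D3(BJ)/def2-SVP in the gas phase and a -88.4 kcal/mol reaction energy in electronic energy between the separate, relaxed molecules of the two sides at ωB97X-D/def2-TZVP//B3LYP-D3(BJ)/def2-SVP in the gas phase.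

How far, then, does each barrier stand from the reference, and in which direction? Take the levels one at a time. Set against B3LYP-D3(BJ)/def2-SVP, B3LYP-D3(BJ)/6-31G(d)//B3LYP-D3(BJ)/def2-SVP moves the barrier, counted from the separated molecules, by 0.5 kcal/mol, which counts as about the same, both in electronic energy in the gas phase. Turning to the next single point, set against B3LYP-D3(BJ)/def2-SVP, PBE0-D3(BJ)/def2-TZVP//B3LYP-D3(BJ)/def2-SVP raises the barrier, counted from the separated molecules, by 2.6 kcal/mol, both in electronic energy in the gas phase. With the one after it, set against B3LYP-D3(BJ)/def2-SVP, M06-2X/def2-TZVP//B3LYP-D3(BJ)/def2-SVP raises the barrier, counted from the separated molecules, by 5.6 kcal/mol, both in electronic energy in the gas phase. That leaves two single points to check. Set against B3LYP-D3(BJ)/def2-SVP, ωB97X-D/6-311+G(d,p)//B3LYP-D3(BJ)/def2-SVP raises the barrier, counted from the separated molecules, by 5.2 kcal/mol, both in electronic energy in the gas phase. And set against B3LYP-D3(BJ)/def2-SVP, ωB97X-D/def2-TZVP//B3LYP-D3(BJ)/def2-SVP raises the barrier, counted from the separated molecules, by 6.7 kcal/mol, both in electronic energy in the gas phase.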